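`C[Si](C)(C)[C@H:5]1[CH:7]=[CH:3][O:2]1>>C[Si](C)(C)/[CH:5]=[CH:7]\[CH:3]=[O:2]`

`FC(F)(F)[C@@H:5]1[CH:7]=[CH:3][O:2]1>>FC(F)(F)/[CH:5]=[CH:7]\[CH:3]=[O:2]`

One class holds both reactions shown: taken from left to right as drawn, either one is a four-electron ring opening of a 2H-oxete.

One thing differs between the two drawings: the trimethylsilyl member carries a trimethylsilyl group where the trifluoromethyl member carries a trifluoromethyl group. Left-hand side, both members: a four-membered ring of three carbons and one oxygen. Right-hand side, both members: an open chain, an aldehyde whose carbonyl carbon is bonded to a carbon-carbon double bond. Bond changes, the same for both: O2-C5 breaks, O2-C3 rises to a double bond, C7-C5 rises to a double bond, and C3-C7 drops to a single bond. The changed group sits directly on C5, an atom whose bonds change, on both sides. On the left, C5 is the ring carbon bonded to O2 and C7. On the right, C5 is one end of the chain, double-bonded to C7, and O2 is the other end.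

For both members the reaction energy is taken between the reactant and the product, each at its lowest located minimum, right-hand side less left-hand side; the same structures, those optimised at B3LYP-D3(BJ)/def2-SVP, are used at both levels; the four reaction energies are electronic energies, computed for the gas phase; lower means more negative or less positive, and a lower member is named only where the two differ by more than 1.0 kcal/mol.

The trimethylsilyl member's reaction energy at B3LYP-D3(BJ)/def2-SVP amounts to -30.0 kcal/mol, the trifluoromethyl member's to -24.7 kcal/mol: the trimethylsilyl member is lower in reaction energy by 5.3 kcal/mol.

At B3LYP-D3(BJ)/def2-TZVP the reaction energy of the trimethylsilyl member is -30.0 kcal/mol and that of the trifluoromethyl member -26.3 kcal/mol: a difference of 3.7 kcal/mol, and the trimethylsilyl member lies lower.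

The difference, the trifluoromethyl member's reaction energy less the trimethylsilyl member's, is what a formal exchange would cost or give: the trifluoromethyl member's reaction forwards together with the trimethylsilyl member's backwards.

The trimethylsilyl member's reaction energy shifts by 0.0 kcal/mol between B3LYP-D3(BJ)/def2-SVP and B3LYP-D3(BJ)/def2-TZVP; the trifluoromethyl member's shifts by -1.6 kcal/mol; the difference reads +5.3 kcal/mol at B3LYP-D3(BJ)/def2-SVP and +3.7 kcal/mol at B3LYP-D3(BJ)/def2-TZVP and so changes by 1.6 kcal/mol.

From 264 reactions of this class 368 pairs were formed and counted: signs aside, the median is 0.9 kcal/mol for a reaction energy's shift and 0.6 kcal/mol for a difference's change, and 1.2 kcal/mol bounds the change in eight pairs out of ten; of 303 pairs with a lower member at B3LYP-D3(BJ)/def2-SVP, that member is still the lower at B3LYP-D3(BJ)/def2-TZVP in 286, the other one in none, and the call is too close in 17; that count includes this pair.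

On a further pair from this class, the difference at B3LYP-D3(BJ)/def2-SVP serves as the estimate at B3LYP-D3(BJ)/def2-TZVP, to within 1.2 kcal/mol eight times out of ten; the lower member stays the lower in 286 of 303 pairs that can be ranked; single reaction energies are shifted more, but less than twice as much: 0.9 kcal/mol against 0.6 kcal/mol in the median; what is measured is the change of level, not the error of either level.

In this pair the difference changes by 1.6 kcal/mol, outside the rule's 1.2 kcal/mol; at B3LYP-D3(BJ)/def2-SVP as at B3LYP-D3(BJ)/def2-TZVP, the lower reaction energy belongs to the trimethylsilyl member.

How often such an estimate holds was counted on some computed cases of the class; for further cases it may hold less often.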